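`C[C@:7](C(F)(F)C(F)(F)F)([CH2:4][CH:9]=[CH2:2])[CH:1]=[CH2:5]>>C/[C:7](C(F)(F)C(F)(F)F)=[CH:1]\[CH2:5][CH2:2][CH:9]=[CH2:4]`

`C[C@:7](F)([CH2:4][CH:9]=[CH2:2])[CH:1]=[CH2:5]>>C/[C:7](F)=[CH:1]\[CH2:5][CH2:2][CH:9]=[CH2:4]`

The pair shown is made of two reactions of a single class: from left to right as drawn, a Cope rearrangement each time.

The pentafluoroethyl member and the fluoro member are built on the same six reacting carbons, C5, C1, C7, C4, C9 and C2, and in both C7 carries a methyl group. On the left-hand side of each reaction stands an open-chain molecule in which C7 is a stereocentre bearing a vinyl group, made up of C1 and C5, and an allyl group, made up of C4, C9 and C2. On the right-hand side stands an open-chain isomer whose main chain runs C7, C1, C5, C2, C9, C4, with a double bond at each end. The right-hand side has a new bond, C2-C5, and C4-C7 is gone from it. C7-C1 and C9-C4, single on the left-hand side, are double bonds on the right-hand side; C1-C5 and C2-C9, double on the left-hand side, are single bonds on the right-hand side. The one group that is changed is the substituent on C7: a pentafluoroethyl group in the pentafluoroethyl member, a fluorine atom in the fluoro member. On both sides it sits directly on C7, an atom whose bonds change: on the left-hand side on an end of C4-C7, on the right-hand side on an end of the double bond C7-C1.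

Lower means further towards the negative; at 1.0 kcal/mol or less apart, two reaction energies are too close to call; the reaction energies compared are electronic ones, for the gas phase; the same structures, those optimised at B3LYP-D3(BJ)/def2-SVP, are used at both levels; for both members the reaction energy is taken between the reactant and the product, each at its lowest located minimum, right-hand side less left-hand side.

The pentafluoroethyl member's reaction energy at B3LYP-D3(BJ)/def2-SVP amounts to -4.6 kcal/mol, the fluoro member's to -0.9 kcal/mol; the difference comes to 3.7 kcal/mol, and the lower value belongs to the pentafluoroethyl member.

At ωB97M-V/def2-TZVP, -3.9 kcal/mol is computed as the reaction energy of the pentafluoroethyl member, 0.4 kcal/mol as that of the fluoro member; the pentafluoroethyl member's reaction energy is the lower of the two, by 4.3 kcal/mol.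

The fluoro member's reaction energy less the pentafluoroethyl member's equals the energy of an exchange on paper, in which the fluoro member's reaction runs forwards and the pentafluoroethyl member's backwards.

The pentafluoroethyl member's reaction energy shifts by +0.7 kcal/mol between B3LYP-D3(BJ)/def2-SVP and ωB97M-V/def2-TZVP; the fluoro member's shifts by +1.3 kcal/mol; the difference was +3.7 kcal/mol and becomes +4.3 kcal/mol: a change of 0.6 kcal/mol.

Within the class (249 counted pairs from 192 reactions), a pair's difference changes by a median of 0.7 kcal/mol, against 1.7 kcal/mol for a reaction energy alone, both as sizes; in eight pairs out of ten the change is 1.3 kcal/mol or less; a lower member can be named at B3LYP-D3(BJ)/def2-SVP in 184 pairs: at ωB97M-V/def2-TZVP the same member is lower in 155, the other in none, and the call is too close in 29; this pair was itself counted.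

Given a further pair from this class, the difference at B3LYP-D3(BJ)/def2-SVP is kept as the estimate at ωB97M-V/def2-TZVP, with 1.3 kcal/mol either way covering eight cases out of ten; of the 184 ranked pairs the ranking survives in 155; the 0.7 kcal/mol of a difference compares with 1.7 kcal/mol for a reaction energy on its own: at least double; the 1.3 kcal/mol reflects how the differences scatter, not how accurate either level is.

Carried over unchanged, this pair's difference would be off by 0.6 kcal/mol, within the 1.3 kcal/mol allowed; the pentafluoroethyl member stays the lower member, at B3LYP-D3(BJ)/def2-SVP and at ωB97M-V/def2-TZVP.

How often such an estimate holds was counted on some computed cases of the class; for further cases it may hold less often.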